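`C[S@@:6](=[O:7])[C:4](C)(C)[CH2:2]c1ccco1`

I read the groups first. S6 carries a methyl group and the oxygen O7, and it is bonded to C4. C4 carries two methyl groups and is bonded to C2. C2 carries H2 and the furan ring. I write the whole step down as drawn: `C[S@@:6](=[O:7])[C:4](C)(C)[CH2:2]c1ccco1>>C[S:6][OH:7].C[C:4](C)=[CH:2]c1ccco1`.

As drawn, from left to right, this step is a sulfoxide syn elimination.

The drawing fixes the bonds. H2-O7 forms, H2-C2 breaks and C4-S6 breaks. C2-C4 rises to a double bond, and S6-O7 drops to a single bond. The left side is one molecule and the right side is two.

How hard should this be? The forecaster reasoned that the carbon-sulfur bond at the fully substituted C4 should break readily. It reasoned that the furan ring would delocalize the character developing at C2. The forecaster expected these groups to bring the barrier down. For the end of the step, the forecaster judged the sulfenic acid an unstable fragment. It expected the electronic reaction energy to be uphill. The conjugated trisubstituted alkene should pull that cost back toward balance.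

Now I need an energy. Energies are given in electronic energy at ωB97M-V/def2-TZVP//B3LYP-D3(BJ)/def2-SVP in the gas phase and a barrier is counted from the reactant at its lowest located minimum, unless something else is named. The climb comes out as a barrier of 32.9 kcal/mol above the reactant at its lowest located minimum, in electronic energy at ωB97M-V/def2-TZVP//B3LYP-D3(BJ)/def2-SVP in the gas phase. The blind forecast of 25.0 kcal/mol for the barrier in electronic energy above the reactant at its lowest located minimum at ωB97M-V/def2-TZVP//B3LYP-D3(BJ)/def2-SVP in the gas phase was 7.9 kcal/mol too low.

I go through the kinds of energy one at a time. Zero-point energy comes first, with a barrier of 29.1 kcal/mol above the reactant at its lowest located minimum, in electronic energy with zero-point energy at ωB97M-V/def2-TZVP//B3LYP-D3(BJ)/def2-SVP in the gas phase. Enthalpy brings a barrier of 29.1 kcal/mol above the reactant at its lowest located minimum, in enthalpy at ωB97M-V/def2-TZVP//B3LYP-D3(BJ)/def2-SVP in the gas phase. Harmonic free energy brings a barrier of 29.3 kcal/mol above the reactant at its lowest located minimum, in free energy (harmonic, 1 atm) at ωB97M-V/def2-TZVP//B3LYP-D3(BJ)/def2-SVP in the gas phase. Treating the low modes after Grimme brings a barrier of 29.1 kcal/mol above the reactant at its lowest located minimum, in free energy (low modes after Grimme, 1 atm) at ωB97M-V/def2-TZVP//B3LYP-D3(BJ)/def2-SVP in the gas phase.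

The standard state remains. For a dissolved species it is the reference concentration at which the free energy of that species is quoted. With the harmonic modes, this state brings a barrier of 29.3 kcal/mol above the reactant at its lowest located minimum, in free energy (harmonic, 1 M) at ωB97M-V/def2-TZVP//B3LYP-D3(BJ)/def2-SVP in the gas phase. With the Grimme treatment, it brings a barrier of 29.1 kcal/mol above the reactant at its lowest located minimum, in free energy (low modes after Grimme, 1 M) at ωB97M-V/def2-TZVP//B3LYP-D3(BJ)/def2-SVP in the gas phase.

Next I check the zero of the count. One molecule reacts here, and the minimum at the reactant end of the path is a starting point of its own. Counted from there, the step has a barrier of 30.3 kcal/mol above the minimum at the reactant end of the path, in electronic energy at ωB97M-V/def2-TZVP//B3LYP-D3(BJ)/def2-SVP in the gas phase.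

Last, I follow the step to where it leads. The path has a reaction energy that comes to 6.6 kcal/mol between the minima at the two ends of the path, in electronic energy at ωB97M-V/def2-TZVP//B3LYP-D3(BJ)/def2-SVP in the gas phase. The path also has a reaction energy that comes to -4.2 kcal/mol between the minima at the two ends of the path, in electronic energy at B3LYP-D3(BJ)/def2-SVP in the gas phase. The products have a reaction energy that comes to 16.6 kcal/mol between the separate, relaxed molecules of the two sides, in electronic energy at ωB97M-V/def2-TZVP//B3LYP-D3(BJ)/def2-SVP in the gas phase. The blind forecast of 4.0 kcal/mol for the reaction energy in electronic energy between the separate, relaxed molecules of the two sides at ωB97M-V/def2-TZVP//B3LYP-D3(BJ)/def2-SVP in the gas phase was 12.6 kcal/mol too low.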